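`[CH:7]#[N+:9][S-:3].c1cc([C:5]2=[CH:1]CCC2)ccn1`

You asked: when the group on C5 changes across these five reactions, what else changes along with the barrier?

Let us start with the drawing and leave the energies aside for a moment. Every member begins with the same three-atom partner, `[CH:7]#[N+:9][S-:3]`. C7 stands at one end and carries a single hydrogen, N9 stands in the middle with a formal positive charge, and S3 stands at the other end with a formal negative charge. The second molecule is an alkene held in a carbon ring, and its double bond joins C1 to C5. C1 carries a hydrogen and a ring methylene. C5 carries a ring methylene and the group that varies.

Here is the reaction of one member, written with its labels: `[CH:7]#[N+:9][S-:3].c1cc([C:5]2=[CH:1]CCC2)ccn1>>c1cc([C@:5]23CCC[C@H:1]2[CH:7]=[N:9][S:3]3)ccn1`. Two bonds form, C7-C1 and S3-C5. C1-C5 drops to a single bond. C7-N9 is drawn triple in the partner and double in the product. C7 is joined to C1 and S3 is joined to C5, so a ring closes through C7, N9, S3, C5 and C1, and it is fused to the carbon ring of the alkene. In the product `[CH:7]1=[N:9][S:3][C@@:5]2(c3ccncc3)CCC[C@@H:1]12`, C5 has four bonds to atoms other than hydrogen: S3, C1, a ring methylene and the varied group.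

What differs between the members sits on C5 alone, directly on a reacting atom. The partner is the same each time, and so is the hydrogen on C1. In `[CH:1]1=[C:5](c2ccncc2)CCC1`, the 4-pyridyl member, the ring nitrogen stands opposite the ring carbon joined to C5. In `[CH:1]1=[C:5](c2cccnc2)CCC1`, the 3-pyridyl member, one carbon lies between the ring nitrogen and that joining carbon. In `CC(C)[C:5]1=[CH:1]CCC1`, the isopropyl member, C5 is bonded to a carbon with one hydrogen and two methyl groups, and the group has neither a ring nor a nitrogen. In `C1=C(c2ccccn2)CCC1`, the 2-pyridyl member, the ring nitrogen is bonded directly to the joining carbon. In `C1=C(c2ncco2)CCC1`, the oxazol-2-yl member, the joining carbon has a ring nitrogen on one side and a ring oxygen on the other.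

The drawings therefore sort the members into three sets. The 4-pyridyl and 3-pyridyl groups have a ring nitrogen set away from the joining carbon. The 2-pyridyl and oxazol-2-yl groups have one bonded directly to it. The isopropyl group stands alone, with no ring at all.

That leaves three questions. How high is the barrier for each group? Does the energy of the whole reaction move with it? What do the new bonds look like at the transition state?

Now the energies, and with them the convention. The level is ωB97M-V/def2-TZVP//B3LYP-D3(BJ)/def2-SVP in the gas phase and the energies are given in electronic energy, unless something else is named; a barrier is counted from the separated molecules.

Begin with the set whose ring nitrogen stands away from the joining carbon. The barrier in electronic energy above the separated molecules at ωB97M-V/def2-TZVP//B3LYP-D3(BJ)/def2-SVP in the gas phase for the 4-pyridyl member, 8.3 kcal/mol, and that for the 3-pyridyl member, 8.5 kcal/mol, are about the same. Next, set the isopropyl group beside the 2-pyridyl group: in the calculation, the barrier in electronic energy above the separated molecules at ωB97M-V/def2-TZVP//B3LYP-D3(BJ)/def2-SVP in the gas phase for the isopropyl member, 9.5 kcal/mol, is higher than that for the 2-pyridyl member, 7.1 kcal/mol. The ring with nitrogen and oxygen on its joining carbon comes out with a barrier for the oxazol-2-yl member of 8.4 kcal/mol in electronic energy above the separated molecules at ωB97M-V/def2-TZVP//B3LYP-D3(BJ)/def2-SVP in the gas phase. The five values span a range of 2.4 kcal/mol between the lowest and the highest value of the barrier in electronic energy above the separated molecules at ωB97M-V/def2-TZVP//B3LYP-D3(BJ)/def2-SVP in the gas phase in the series.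

The next quantity is the energy of the whole reaction, taken one group at a time. Starting again from the 4-pyridyl group, the calculation has a reaction energy for the 4-pyridyl member of -51.1 kcal/mol in electronic energy between the separate, relaxed molecules of the two sides at ωB97M-V/def2-TZVP//B3LYP-D3(BJ)/def2-SVP in the gas phase. The 3-pyridyl group brings a reaction energy for the 3-pyridyl member of -51.1 kcal/mol in electronic energy between the separate, relaxed molecules of the two sides at ωB97M-V/def2-TZVP//B3LYP-D3(BJ)/def2-SVP in the gas phase. With the isopropyl group on C5 there is a reaction energy for the isopropyl member of -53.9 kcal/mol in electronic energy between the separate, relaxed molecules of the two sides at ωB97M-V/def2-TZVP//B3LYP-D3(BJ)/def2-SVP in the gas phase. The 2-pyridyl group comes with a reaction energy for the 2-pyridyl member of -52.3 kcal/mol in electronic energy between the separate, relaxed molecules of the two sides at ωB97M-V/def2-TZVP//B3LYP-D3(BJ)/def2-SVP in the gas phase. The oxazol-2-yl group carries a reaction energy for the oxazol-2-yl member of -51.4 kcal/mol in electronic energy between the separate, relaxed molecules of the two sides at ωB97M-V/def2-TZVP//B3LYP-D3(BJ)/def2-SVP in the gas phase.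

Does the reaction energy go along with the barrier here?

Among the five members, in three of the five pairs that differ in both, the lower barrier in electronic energy above the separated molecules at ωB97M-V/def2-TZVP//B3LYP-D3(BJ)/def2-SVP in the gas phase goes with the higher reaction energy between the separate, relaxed molecules of the two sides, in the other two with the lower: the two do not go one way together; in one further pair the barrier differs though the reaction energy does not.

Next come the bond lengths at the saddle point.

The two distances to read belong to the new bonds, C7-C1 and S3-C5. The optimised structures of the set with the distant nitrogen have lengths of 2.18 Å for C7-C1 and 3.03 Å for S3-C5 at the transition state of the 4-pyridyl member and lengths of 2.17 Å for C7-C1 and 3.06 Å for S3-C5 at the transition state of the 3-pyridyl member. The isopropyl structure has lengths of 2.20 Å for C7-C1 and 3.07 Å for S3-C5 at the transition state of the isopropyl member. The set with the nitrogen on the joining carbon has lengths of 2.17 Å for C7-C1 and 3.05 Å for S3-C5 at the transition state of the 2-pyridyl member and lengths of 2.18 Å for C7-C1 and 3.07 Å for S3-C5 at the transition state of the oxazol-2-yl member.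

Distances are one view of a forming bond, and bond order is another. By bond order is meant the Wiberg bond order in the IAO basis, at B3LYP-D3(BJ)/def2-SVP. How far has each new bond come at the saddle point? Take one member from each of the three sets of the drawing. From the set with the distant nitrogen, C7-C1 has made 30% of its change in bond order at the transition state of the 4-pyridyl member, and S3-C5 has made 18% of its change in bond order. For the isopropyl group, C7-C1 has made 29% of its change in bond order at the transition state of the isopropyl member, and S3-C5 has made 19% of its change in bond order. From the set with the nitrogen on the joining carbon, C7-C1 has made 29% of its change in bond order at the transition state of the 2-pyridyl member, and S3-C5 has made 17% of its change in bond order.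

One question remains: where does the saddle point stand on the path from the two molecules to the product? The transition state is early in all five members.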